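`C=C[C:5]#[N+:9][O-:7].CC(C)(Br)[CH:4]=[O:2]`

Which bonds change between the labelled atoms of this step, and how high is its barrier? A vinyl group stands on C5, the nitrile carbon, while C4, the aldehyde carbon, carries a hydrogen and a carbon that bears bromine and two methyl groups: `C=C[C:5]#[N+:9][O-:7].CC(C)(Br)[CH:4]=[O:2]>>C=C[C:5]1=[N:9][O:7][C@H:4](C(C)(C)Br)[O:2]1`. The step drawn here, read from left to right, is a 1,3-dipolar cycloaddition of a nitrile oxide to a carbonyl group.

In the nitrile oxide, `C=C[C:5]#[N+:9][O-:7]`, the chain of heavy atoms runs from the vinyl group through C5, triply bonded to N9, on to O7. N9 carries the formal positive charge and O7 the formal negative charge, and a single bond joins these two atoms as drawn. The reacting ends of this chain are C5 and O7. In the aldehyde, `CC(C)(Br)[CH:4]=[O:2]`, C4 is double-bonded to O2. The carbon next to C4 has bromine, two methyl groups and C4 as its four neighbours, and it carries no hydrogen.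

The two molecules join end to end, with C5 meeting O2 and O7 meeting C4. C5-O2 forms and O7-C4 forms. C5-N9, triple as drawn, drops to a double bond, and O2-C4 drops to a single bond. At the saddle point the reacting atoms form a ring of five atoms.

The product, `C=C[C:5]1=[N:9][O:7][C@H:4](C(C)(C)Br)[O:2]1`, holds a new five-membered ring with no formal charge on any atom. In it C5 bears the vinyl group, O2 and a double bond to N9. C4 now bears its hydrogen, O2, O7 and the bromine-bearing carbon, and it is a stereocentre, drawn with one configuration. The vinyl double bond and the carbon-bromine bond stand as drawn on both sides of the arrow.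

Barriers from the separated molecules, in electronic energy, in the gas phase, on geometries optimised at B3LYP-D3(BJ)/def2-SVP. +3.0 kcal/mol: by so much this step's barrier moves from B3LYP-D3(BJ)/def2-SVP, 6.3 kcal/mol, to B3LYP-D3(BJ)/def2-TZVP, 9.3 kcal/mol. Of its class 53 steps are computed alike: for them that move has a median of +2.7 kcal/mol, and eight of ten lie between +1.5 kcal/mol and +3.6 kcal/mol: this step lies inside that span. For a next step of this class computed alike: add the class's median to the barrier at B3LYP-D3(BJ)/def2-SVP and allow for 1.2 kcal/mol: in eight of ten or more of these steps the sum lay that near the barrier at B3LYP-D3(BJ)/def2-TZVP. On this step itself 6.3 kcal/mol with the median added gives 9.0 kcal/mol, 0.3 kcal/mol from the 9.3 kcal/mol at B3LYP-D3(BJ)/def2-TZVP: within that allowance; without the median added the miss is 3.0 kcal/mol; this step is itself among the 53 steps counted.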